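How high is the barrier for this azide and this alkyne, and how long are the forming bonds at the transition state?

Let us take it patiently, and begin with the drawn structures: `c1c2c(cc(c1)-c1ccnc(c1)C(N)=O)[C@H](C(C(=O)OCC#C)=C(O2)N)CC(OC[C:5]#[CH:6])=O.C1C(CCCC1)[N:2]=[N+:1]=[N-:3]>>C1CCCC(C1)[n:2]1[cH:6][c:5]([n:3][n:1]1)COC(C[C@H]1C(=C(Oc2c1cc(cc2)-c1cc(ncc1)C(N)=O)N)C(=O)OCC#C)=O`. On the left stand the substrate and the cyclohexyl azide. The substrate carries two alkyne arms, each on its own ester group. C5 and C6 are the triple-bonded carbons of one arm; C6 bears the hydrogen, and C5 bears the methylene group attached to the ester oxygen. The other arm appears unchanged in the product. In the azide, N2 bears the cyclohexyl ring, N1 is the central nitrogen and N3 is the terminal one. On the right, the new bonds are C6-N2 and C5-N3. The product has a five-membered triazole ring. In kind, the step is a cycloaddition of an azide to a terminal alkyne that gives the 1,4-triazole.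

Let me give you a forecast before any calculated value. The forecaster was given the drawings, the changing bonds, the method and what was asked, but no number. The forecaster reasoned that the barrier would have to pay for bending the linear azide and the linear alkyne. It expected the stability of the product ring to be unfelt at the transition state. It judged the large fused framework too remote from the reacting atoms to matter much. It thought that counting from the bound partners would raise the value slightly. It expected the oxygen near the alkyne to lower the value slightly.

For the geometry, the forecaster reasoned that the strong release of energy would make the transition state early. It expected both forming bonds to be long there. It reasoned that N2 would carry the larger share of the azide's highest filled orbital. It expected the unsubstituted carbon C6 to be the more electrophilic end of the alkyne. So the forecaster expected C6-N2 to be a little the shorter. It expected the substituent on C5 to keep C5-N3 a little longer.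

Now to the calculation. OrbMol v2 (a neural network potential) supplied the energies and coordinates. The potential was fitted to ωB97M-V/def2-TZVPD. A small network trained on related steps at the potential's target DFT level corrected geometries and energies alike. The zero is the partners' complex, with gas-phase electronic energy.

So, how high is the barrier? The computation gives a 23.4 kcal/mol barrier. The blind forecast of 22.0 kcal/mol for the barrier ended up 1.4 kcal/mol too low. The energy balance of the step is a -74.4 kcal/mol reaction energy between the path's two minima. The start is one located arrangement of the partners, in one conformer, which need not be the lowest.

Next comes the geometry of the saddle point. GFN2-xTB provided both the charges and the Wiberg bond orders. On the alkyne side we read C6-C5 with a bond order of 2.60 in the transition structure. On the azide side we read N2-N1 with a bond order of 1.48 and N1-N3 with a bond order of 2.08. The forming bonds appear as C6-N2 with a bond order of 0.26 and C5-N3 with a bond order of 0.25.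

For scale, take the finished ring, with C6-N2 of length 1.34 Å at the path's product end and a C5-N3 distance of 1.36 Å in the path's last minimum. Now your second question. The optimised saddle point has C6-N2 at 2.12 Å. The forecast of 2.11 Å for C6-N2 came out 0.01 Å too short. The other forming bond shows C5-N3 measuring 2.19 Å in the transition structure. The guess of 2.19 Å for C5-N3 came out right to the printed digit.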